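`c1cccc2c1oc(=O)[c:8]([c:1]2-c1ccc(cc1)OC)[NH:2][C:3]([c:4]1ccc(cc1[O:6]C)OC)=[O:5]`

The part that moves is the amide link C3-N2, with carbonyl oxygen O5 on C3, and with H2 and ring carbon C8 on N2. Your question: what does it cost to turn that link over? Here is the whole molecule. `c1cccc2c1oc(=O)[c:8]([c:1]2-c1ccc(cc1)OC)[NH:2][C:3]([c:4]1ccc(cc1[O:6]C)OC)=[O:5]` Through C3-C4, the carbonyl carries a benzene ring with methoxy groups, and O6 is the oxygen of the methoxy group on the ring carbon beside C4. C8 belongs to a six-membered lactone ring fused to a benzene ring, and its neighbour C1 carries a methoxyphenyl ring. No bond forms or breaks: this is a rotation around the carbon-nitrogen bond in an N-aryl amide. Before the turn H2 stands on the side of O5, and after the turn C8 does. The geometries and energies stem from the neural network potential OrbMol v2.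

The forecaster saw the structures, the kind of step and a remark on the starting form, and no number. It read the start as the uncommon cis-type amide, with C8 pointing toward the methoxy-bearing benzene ring, the bulky groups crowding each other and the rings forced to twist. It took the end for the ordinary arrangement, where H2 could bond to the methoxy oxygen O6 in a ring that also held the benzoyl ring flat and conjugated with C3. That internal hydrogen bond, added to the usual preference for this amide geometry, made the step clearly downhill in its view. For the barrier it began from the usual climb out of the stable form, where the electron-poor lactone ring competed for the nitrogen lone pair while, it mistakenly thought, the electron-rich benzoyl group partly offset this by feeding the carbonyl (such donation in fact weakens the amide conjugation further), and it subtracted the downhill amount, since the start lay high. The start also had no hydrogen bond to lose, and twisting relieved some of its strain, which supported a modest value. At the saddle point it pictured the lone pair out of overlap with the carbonyl and N2 pyramidalizing, which stretched the link toward a single bond.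

Here is what the calculation found. Barriers count from the first minimum, as gas-phase electronic energy, if nothing else is said. The turn passes over a saddle point 12.3 kcal/mol above the start in electronic energy and carries a free energy barrier of 12.0 kcal/mol at 298 K and one atmosphere (low modes treated after Grimme). One initial conformer stands behind the barrier. The forecast of 11.5 kcal/mol for the barrier in electronic energy was 0.8 kcal/mol too low. Only one of the two ways over the top was followed. The same top demands 16.9 kcal/mol in electronic energy for the reverse step. The second minimum sits 4.6 kcal/mol below the first in electronic energy, and the free energy of the step at 298 K comes to -4.4 kcal/mol. On the end minus the start in electronic energy the forecaster offered -7.0 kcal/mol, which is 2.4 kcal/mol too low. OrbMol v2 imitates ωB97M-V in def2-TZVPD.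

Now follow the atoms through the turn, starting at the link itself. At the saddle point C3-N2 measures 1.45 Å; it is 1.38 Å before the turn and 1.38 Å after the turn. The forecast of 1.44 Å for the axis at the transition state proved 0.01 Å too short. The total of the bond angles around N2 moves from 360° through about 345° in the transition state to 354°. C3-O5 moves from 1.22 Å through 1.20 Å at the saddle point to 1.22 Å. The torsion angle O5-C3-N2-H2 reads 69° in the transition structure, against about 10° before the turn and about -160° after the turn, and the torsion O5-C3-N2-C8 is about -175° before the turn, -65° in the transition structure and about -5° after the turn. At the transition state H2 and C8 straddle the carbonyl plane and lean toward O5. C8-N2 turns as well on the way, and the tilt about C8-N2, counted from flat, moves from about 45° through about 30° in the transition state to about 55°. The group joined through C3-C4 turns as well, and C3-C4 runs from 1.49 Å before the turn to 1.48 Å in the transition structure and to 1.50 Å after the turn. Last, watch H2 and O6. H2···O6 reads 3.4 Å at the saddle, against 3.7 Å before the turn and 1.9 Å after the turn.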